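`COC(=O)[C@@:1]12[C@](C)(C=O)C[C@@H:4]([CH:8]=[N:2]1)[N:7]=[N:5]2`

Start with the bicycle as drawn. C1 is a bridgehead carbon that carries the methyl ester group, and it is bonded to N2, to N5 and to a quaternary carbon. That neighbouring quaternary carbon bears a methyl group and a formyl group. The other bridgehead, C4, carries one hydrogen and is bonded to C8, to N7 and to a methylene carbon, which is bonded in turn to the quaternary carbon. Three bridges of two atoms each join C1 and C4: N2 with C8, N5 with N7, and the quaternary carbon with the methylene carbon. N2 and C8 share a double bond, and so do N5 and N7. C8 carries one hydrogen, and the three nitrogens carry none.

The reaction as drawn is `COC(=O)[C@@:1]12[C@](C)(C=O)C[C@@H:4]([CH:8]=[N:2]1)[N:7]=[N:5]2>>COC(=O)[C:1]1=[N:2][CH:8]=[CH:4]C[C@@]1(C)C=O.[N:7]#[N:5]`.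

The step drawn here, read from left to right, is a retro-Diels-Alder loss of dinitrogen from the bicyclic adduct of an azine and an alkene.

C1-N5 and N7-C4 break, and N5 and N7 leave as dinitrogen. C1-N2 rises to a double bond, C4-C8 rises to a double bond, N5-N7 rises to a triple bond, and C8-N2 drops to a single bond. The ring in the organic product has six atoms.

Three things are open: where the transition state lies, how high it stands, and what the two breaking bonds look like along the path. Throughout, barriers are counted from the minimum at the reactant end of the path; unless something else is named they are given in electronic energy, in the gas phase, at B3LYP-D3(BJ)/def2-SVP. By bond order is meant the Wiberg bond order in the IAO basis, by charge the IAO charge.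

Where on the way does the transition state lie? The transition state lies at 25% of the stretch of the path in which the bonds change.

How far have the bond changes come there? Judged by how far the bond changes have come at the transition state, 35% on average (under 40% early, over 60% late), the transition state is early; the per cent of the stretch says where it lies on the way, which is another measure. The path has a single stage.

How high does the transition state stand? In the calculation the climb comes out as a 5.6 kcal/mol barrier in electronic energy above the minimum at the reactant end of the path at B3LYP-D3(BJ)/def2-SVP in the gas phase. Beside it stands a 9.1 kcal/mol barrier in electronic energy above the minimum at the reactant end of the path at ωB97M-V/def2-TZVP//B3LYP-D3(BJ)/def2-SVP in the gas phase.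

What has become of C1-N5 and N7-C4 further along the path? At 50% of the stretch of the path in which the bonds change the electronic energy at B3LYP-D3(BJ)/def2-SVP in the gas phase is 2.6 kcal/mol below the minimum at the reactant end of the path, with C1-N5 at 2.09 Å (bond order 0.24), N7-C4 at 2.01 Å (0.30).

And what is left of C1-N5 and N7-C4 towards the close of that stretch? At 98% of that stretch the energy is -25.6 kcal/mol, with C1-N5 at 2.46 Å (bond order 0.05), N7-C4 at 2.54 Å (0.05). At 98% of that stretch the path is not yet at its end: the energy there lies 12.9 kcal/mol above the minimum at the product end of the path. The step has a reaction energy of -38.5 kcal/mol in electronic energy between the minima at the two ends of the path at B3LYP-D3(BJ)/def2-SVP in the gas phase.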